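Let us stand at the board with `C1CCN(CC1)C(=O)Oc1ccc2c(c1)CN(CC2)C[C:7]#[CH:2].O(c1ccc([N:8]=[N+:9]=[N-:5])cc1)C>>c12ccc(cc1CN(CC2)C[c:7]1[n:5][n:9][n:8]([cH:2]1)-c1ccc(cc1)OC)OC(N1CCCCC1)=O` and begin with the neighbours of the reacting atoms. C2 is the alkyne terminus and carries one hydrogen. C7 carries a methylene group, and that methylene sits on the ring nitrogen of the substrate. The carbamate of piperidine hangs on the aromatic ring of the substrate, several bonds from C7. On the other partner, N8 bears the anisyl ring, with the methoxy group para to N8; N9 is the central azide nitrogen, and N5 is the terminal one, with no substituent.

Read left to right, the step is a cycloaddition of an azide to a terminal alkyne that gives the 1,4-triazole.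

We read the new connections off the product: C2-N8 forms, C7-N5 forms, and the ring closes through C2, C7, N5, N9 and N8. That leaves us with open questions. Which of the new contacts is the shorter at the transition state? How much bonding is there in each, and what remains in C2-C7, N8-N9 and N9-N5?

That brings us to the energies: how large is the barrier, and where does the step finish?

The origin of geometries and energies is OrbMol v2 (a neural network potential). The potential imitates ωB97M-V/def2-TZVPD. A small network trained on related steps at the potential's target DFT level corrected geometries and energies alike.

Take the distances. C2-N8 at the transition state, 2.19 Å, is longer than C7-N5, 2.08 Å. For comparison, the computation gives C2-N8 at 1.35 Å at the end of the path and C7-N5 at 1.36 Å at the product end of the path.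

Now the electron count in these bonds. The charges and the Wiberg bond orders are from GFN2-xTB. The new bonds carry a bond order of 0.22 for C2-N8 in the transition state and a bond order of 0.29 for C7-N5. The bonds of the alkyne and the azide stand at a bond order of 2.58 for C2-C7, a bond order of 1.46 for N8-N9 and a bond order of 2.02 for N9-N5.

Which partner gives electrons here? The substrate has given up electron density at the transition state, and the anisyl azide has taken up electron density at the saddle point.

We now fix the setting: gas-phase electronic energy, with barriers counted from the separated molecules. The calculation puts this step at a 14.0 kcal/mol barrier. For the whole step we write down a reaction energy that comes to -79.1 kcal/mol between the separated, relaxed molecules of both sides. The barrier comes from a single initial conformer.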